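In `FC(F)(F)[C:4](=[CH:2]/[CH:9]=[CH2:11])/[CH:6]=[CH:5]\[CH3:7]>>FC(F)(F)[C:4](/[CH:2]=[CH:9]\[CH3:11])=[CH:6]/[CH:5]=[CH2:7]`, H7-C11 forms and H7-C7 breaks. As drawn, from left to right, this step is a [1,7]-sigmatropic hydrogen shift.

The reactant is an open chain of seven carbons, which reads C11, C9, C2, C4, C6, C5, C7 from one end to the other, and it holds no ring. Three double bonds are drawn along it, at C9-C11, C4-C2 and C5-C6, and they alternate with the single bonds C2-C9, C6-C4 and C7-C5. At one end C11 is a methylene carbon with two hydrogens. At the other end C7 is the carbon of a methyl group with three hydrogens, and H7 is one of them. C4, the fourth atom from either end, bears the trifluoromethyl group and no hydrogen. Each of C2, C9, C6 and C5 bears one hydrogen. All seven chain carbons are reacting atoms, and the one substituent on the chain stands on C4.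

Those two bonds to hydrogen are the only ones made or broken outright: the carbon skeleton keeps all its connections. C7-C5 rises to a double bond, C6-C4 rises to a double bond, and C2-C9 rises to a double bond. C5-C6 drops to a single bond, C4-C2 drops to a single bond, and C9-C11 drops to a single bond. The product is new at two atoms: C11 is now a methyl carbon that holds the former H7, and C7 is now a methylene carbon. The trifluoromethyl group stays on C4. Drawn without labels, the product is the same structure as the reactant.

In this class one molecule passes through the saddle point; level, geometries and harmonic frequencies: B3LYP-D3(BJ)/def2-SVP, gas phase; both barriers count from the reactant at its lowest located minimum. The energy that vibrations keep at absolute zero, the zero-point energy, differs between starting point and saddle point: that difference is added. 21.1 kcal/mol in electronic energy, 18.8 kcal/mol with zero-point energy: a correction of -2.3 kcal/mol. 333 reactions of the class are counted: their median correction is -2.6 kcal/mol, and four of five run from -3.0 kcal/mol to -2.2 kcal/mol. A margin of 0.4 kcal/mol around the electronic barrier less 2.6 kcal/mol took in at least four in five of these reactions: keep it for a further reaction. For this reaction the median correction gives 18.5 kcal/mol, the computed barrier 18.8 kcal/mol: a gap of 0.3 kcal/mol, inside the margin. With the geometries unchanged, a better level, ωB97M-V/def2-TZVP, gives this step an electronic barrier of 28.7 kcal/mol.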